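Look at the reaction as drawn, and start with what sits on the reacting atoms: `O=[N+]([O-])c1ccc([C@@H:8]([CH:4]=[CH2:3])[O:1][C:9](C(Cl)(Cl)Cl)=[NH:6])cc1>>O=[N+]([O-])c1ccc(/[CH:8]=[CH:4]\[CH2:3][NH:6][C:9](C(Cl)(Cl)Cl)=[O:1])cc1`. The step drawn here, read from left to right, is a [3,3]-sigmatropic rearrangement of an allylic imidate to an amide (the Overman type).

What do you find on the left? The reactant is an allylic imidate. C8 is a stereocentre, and it carries one hydrogen, a para-nitrophenyl ring, O1 and a vinyl group, whose inner carbon is C4 and whose terminal methylene is C3. O1 links C8 to C9. C9 carries a trichloromethyl group and a double bond to N6, and N6 carries one hydrogen. Trace the chain from one end to the other and you read N6, C9, O1, C8, C4, C3, with the two end atoms unbonded on this side.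

And on the right? The product is an amide. C9 is its carbonyl carbon and O1 its carbonyl oxygen. N6 is bonded to C9 and C3, and it carries one hydrogen. C3 is a methylene group between N6 and C4. C4 and C8 make up an alkene, drawn as the Z isomer, with the para-nitrophenyl ring on C8, and the stereocentre of the reactant is gone.

Which bonds are new, and which are gone? N6-C3 forms and O1-C8 breaks. What becomes of the double bonds? C9-O1 rises to a double bond and N6-C9 drops to a single bond. On the other side of the chain, C8-C4 rises to a double bond and C4-C3 drops to a single bond.

The geometries come from B3LYP-D3(BJ)/def2-SVP and stay the same at both levels; all energies are electronic energies in the gas phase; a reaction energy is the difference between the reactant and the product, each at its lowest located minimum. The reaction energy of this step is -22.5 kcal/mol at B3LYP-D3(BJ)/def2-SVP, -17.9 kcal/mol at ωB97M-V/def2-TZVP; the shift is +4.6 kcal/mol. In this class, with 279 steps counted, the shift has a median of +2.6 kcal/mol, eight of ten from +0.6 kcal/mol to +4.7 kcal/mol; this step, one of those counted, lies inside that span. On a further step of the class, add 2.6 kcal/mol to the value at B3LYP-D3(BJ)/def2-SVP, and the result estimates its reaction energy at ωB97M-V/def2-TZVP, usually to within 2.1 kcal/mol, that span's farthest reach from its median; such a margin covers the move from one level to the other and says nothing of the error left at the second. For this step the rule yields -22.5 kcal/mol plus 2.6 kcal/mol, that is -19.9 kcal/mol; at ωB97M-V/def2-TZVP the calculation gives -17.9 kcal/mol; the difference, 2.0 kcal/mol, is inside the margin.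

How often such an estimate holds was counted on some computed cases of the class; for further cases it may hold less often.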